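The left side of `C[Si](C)(C)[C:8]1=[CH:9][CH2:6][C:5]1=O>>C[Si](C)(C)[C:8]([CH:9]=[CH2:6])=[C:5]=O` has a trimethylsilyl group on C8. That same carbon is bonded to the carbonyl carbon C5 on one side and, through a double bond, to C9 on the other. C9 carries one hydrogen. C6 is a methylene group joined to C9 and to C5, and that closes a ring of four carbons. The silicon group therefore sits right on a reacting atom, next to the carbonyl carbon, and on the right side of the arrow it is still on C8.

Comparing the two sides, C5-C6 breaks and the ring is gone. C5-C8 rises to a double bond, which leaves C5 with double bonds to both C8 and its oxygen. C9-C6 rises to a double bond, and C8-C9 drops to a single bond. The step drawn here, read from left to right, is an electrocyclic ring opening of a cyclobutenone to a vinylketene.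

Anyone planning around this compound wants a height for that step, and wants to know how much the height depends on the method behind it. How high is the barrier? How far does the number differ from one level to another? And what does the energy of the product against the reactant come to at each level?

The saddle point and the minima on both sides were optimised at B3LYP-D3(BJ)/def2-SVP in the gas phase. Every other level here is a single point on those same geometries. Unless something else is named, an energy here is an electronic energy at B3LYP-D3(BJ)/def2-SVP in the gas phase, and a barrier is counted from the reactant at its lowest located minimum.

Begin with the level whose name differs only in the dispersion term. Going from B3LYP-D3(BJ)/def2-SVP to B3LYP/def2-SVP//B3LYP-D3(BJ)/def2-SVP, in electronic energy in the gas phase, moves the barrier, counted from the reactant at its lowest located minimum, by 0.6 kcal/mol, which counts as about the same. Next comes a change of basis set alone. Going from B3LYP-D3(BJ)/def2-SVP to B3LYP-D3(BJ)/def2-TZVP//B3LYP-D3(BJ)/def2-SVP, in electronic energy in the gas phase, lowers the barrier, counted from the reactant at its lowest located minimum, by 1.6 kcal/mol. The last level has another functional and another basis set. Going from B3LYP-D3(BJ)/def2-SVP to ωB97X-D/6-311+G(d,p)//B3LYP-D3(BJ)/def2-SVP, in electronic energy in the gas phase, raises the barrier, counted from the reactant at its lowest located minimum, by 3.5 kcal/mol.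

Now the barriers themselves, in the same order, starting from the level of the geometries. The calculation finds a barrier in electronic energy above the reactant at its lowest located minimum at B3LYP-D3(BJ)/def2-SVP in the gas phase that comes to 24.2 kcal/mol. Next stands a barrier in electronic energy above the reactant at its lowest located minimum at B3LYP/def2-SVP//B3LYP-D3(BJ)/def2-SVP in the gas phase that comes to 24.8 kcal/mol. The change of basis set leaves a barrier in electronic energy above the reactant at its lowest located minimum at B3LYP-D3(BJ)/def2-TZVP//B3LYP-D3(BJ)/def2-SVP in the gas phase that comes to 22.6 kcal/mol. The last of the three gives a barrier in electronic energy above the reactant at its lowest located minimum at ωB97X-D/6-311+G(d,p)//B3LYP-D3(BJ)/def2-SVP in the gas phase that comes to 27.7 kcal/mol.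

That leaves the two ends of the step, `C[Si](C)(C)C1=CCC1=O` and `C=CC(=C=O)[Si](C)(C)C`. Between them lies a reaction energy of -10.1 kcal/mol in electronic energy between the separate, relaxed molecules of the two sides at B3LYP-D3(BJ)/def2-SVP in the gas phase. In the same order come a reaction energy of -8.2 kcal/mol in electronic energy between the separate, relaxed molecules of the two sides at B3LYP/def2-SVP//B3LYP-D3(BJ)/def2-SVP in the gas phase and a reaction energy of -12.7 kcal/mol in electronic energy between the separate, relaxed molecules of the two sides at B3LYP-D3(BJ)/def2-TZVP//B3LYP-D3(BJ)/def2-SVP in the gas phase. The list closes with a reaction energy of -6.6 kcal/mol in electronic energy between the separate, relaxed molecules of the two sides at ωB97X-D/6-311+G(d,p)//B3LYP-D3(BJ)/def2-SVP in the gas phase.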